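Look first at what the drawing gives you: `c1c(c(cc(c1)C(=O)N)C)-c1n(C[CH:5]O)ccc1-c1ccc(cc1)OC.O(C)C(=O)[CH:8]=[CH2:4]>>c1cn(C[C@@H:5](O)[CH2:4][CH:8]C(=O)OC)c(-c2ccc(C(N)=O)cc2C)c1-c1ccc(OC)cc1`. C5, the radical carbon, bears a hydroxyl group and a methylene that links it to the pyrrole nitrogen. In the methyl acrylate, C8 bears the ester group and C4 is the terminal carbon of the alkene, with only hydrogens on it. Which bonds change? C5-C4 forms, and C4-C8 drops to a single bond.

The drawing shows an addition of a carbon radical to an alkene with an acceptor group.

What would you expect from the structures alone? The forecaster reasoned that the hydroxyl lone pair would make C5 a nucleophilic radical. The forecaster thought that the ester group would lower the acceptor orbital of the alkene. It reasoned that this polar match would favour charge transfer from the radical to the acrylate. The forecaster assumed that binding between the two partners would be partly given up at the saddle point, and that this would add to the barrier. The forecaster judged that the transition state should be early, with the forming bond C5-C4 long.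

So how far apart are C5 and C4 at the saddle? The optimised structure shows C5-C4 at 2.30 Å in the transition structure, against C5-C4 measuring 1.54 Å at the product end. The blind forecast of 2.30 Å for C5-C4 at the saddle point came out right to the printed digit. For the alkene bond, set three pictures side by side: C4-C8 measuring 1.33 Å at the reactant end, C4-C8 measuring 1.35 Å at the transition state and C4-C8 measuring 1.49 Å at the path's product end.

Now you need a frame for the energies: counting starts at the partners' complex, in gas-phase electronic energy. The origin of the coordinates and energies is the neural network potential OrbMol v2. How high is the climb? The calculation shows a barrier of 6.6 kcal/mol. The blind forecast of 6.5 kcal/mol for the barrier turned out 0.1 kcal/mol too low. And where does the step come out? Next comes a reaction energy that comes to -23.4 kcal/mol between the two end minima. Just one starting conformer and arrangement of the partners was followed. The potential stands in for ωB97M-V with def2-TZVPD.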